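We put both reactions on the board, the first as `O=[C:12]1CC[N:10]1[CH3:4]>>O=[CH:12]CC[N:10]=[CH2:4]` and the second as `C[C:8](=O)[CH2:1]N/[CH:3]=[CH:7]\O>>C[C:8](=O)[CH:7](O)[CH:3]1N[CH2:1]1`. Take the named atoms of the first reaction. C12 is a carbonyl carbon in a four-membered ring, a cyclic amide: it bears the double-bonded oxygen and is bound to the ring nitrogen N10. N10 carries one group outside the ring, a methyl group. C4 is the carbon of that methyl group, and H4 is one of its three hydrogens. Two unlabelled methylene groups complete the ring between C12 and N10.

The second reaction starts from an open chain with no ring anywhere. C8 is the carbonyl carbon of an acetyl group, with its double-bonded oxygen and its methyl group. C1 is a methylene carbon standing between C8 and an unlabelled nitrogen that carries one hydrogen. C3 is the carbon on the other side of that nitrogen, and it shares a carbon-carbon double bond with C7. C7 bears a hydroxyl group, and each of C3 and C7 keeps one hydrogen of its own. The double bond with the hydroxyl on it is an enol.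

Now we walk along the first arrow. One bond forms and two break. C4-H4 breaks and C12-H4 forms, which carries the hydrogen from the methyl carbon over to the carbonyl carbon. N10-C12 breaks in the same step, and the four-membered ring opens. C4-N10 rises to a double bond. On the right of the arrow we read an open chain: C12 now carries the former H4 and its oxygen as an aldehyde, two methylene groups run on to N10, and N10 ends the chain with a double bond to the terminal methylene C4. The amide link and the ring are gone; an aldehyde and an imine stand in their place.

Along the second arrow the count runs the other way: two bonds form and one breaks. C1-C8 breaks and C8-C7 forms, which moves the acetyl group from the methylene carbon to the hydroxyl-bearing carbon. C1-C3 forms, and C1, C3 and the nitrogen close a three-membered ring. C7-C3 drops to a single bond. The right of the arrow shows C7 as a saturated carbon bearing the hydroxyl oxygen, a hydrogen, C8 and C3. The acetyl carbonyl comes through the arrow intact, and the carbon-carbon double bond is gone.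

Where do the two drawings meet? The reacting atoms form a ring of four atoms at the transition state of each reaction. In the cyclic amide that ring runs through C4, H4, C12 and N10. In the enol it runs through C1, C3, C7 and C8. Each arrow also moves one group from one atom to another: a lone hydrogen on the first drawing, a whole acetyl group on the second. Each drawing also has a double bond that is new or gone: carbon to nitrogen appears in the first reaction, carbon to carbon goes in the second.

Where they part is just as plain. The first reaction opens a ring and the second closes one. The first molecule has six heavy atoms and the second has eight. The carbonyl carbon of the first reaction ends as an aldehyde with a new hydrogen on it, and the carbonyl carbon of the second reaction keeps its methyl group and stays a ketone from start to end. The nitrogens part too: in the first reaction it starts as an amide nitrogen with no hydrogen and ends doubly bound; in the second it carries its hydrogen throughout and ends in the three-membered ring.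

Bonds to hydrogen can be counted straight off the left-hand sides. On the first drawing we find three on the methyl group and two on each ring methylene, seven in all. On the second we find three on the acetyl methyl, two on C1, one on the nitrogen, one each on C3 and C7 and one on the hydroxyl oxygen, nine in all.

We line the two drawings up: in the first reaction a hydrogen is among the atoms whose bonds form or break, in the second reaction none is; both start from one molecule and end as one; the two are paired because their electronic barriers lie within 5.0 kcal/mol, their heavy atoms within three, they share no molecule and are not of one class. Every atom on the left of each arrow reappears on the right. Each barrier is counted from the minimum at the reactant end of the path; all stand at ωB97M-V/def2-TZVP on geometries from B3LYP-D3(BJ)/def2-SVP in the gas phase. A frequency calculation at B3LYP-D3(BJ)/def2-SVP gives the zero-point and thermal terms; the temperature is 298.15 K. For the first reaction, in kcal/mol: 82.5 in electronic energy, 79.2 with zero-point energy, 78.7 as an enthalpy, 80.0 as a free energy (harmonic, 1 atm), 79.9 as a free energy (low modes after Grimme, 1 M). From electronic energy to free energy, the second reaction's barrier in kcal/mol reads 82.4 (electronic energy), 81.2 (zero-point energy added), 80.4 (enthalpy), 83.2 (free energy, harmonic, 1 atm), 82.5 (free energy, low modes after Grimme, 1 M).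

Left of each arrow a single structure stands on the board. Moving the standard state from 1 atm to 1 M leaves both free-energy barriers as they are: in each reaction one species goes in and one saddle point comes out. Apart from the standard state, the last step moves the first reaction's barrier by about 0.0 and the second's by about -0.7 kcal/mol: the low modes' treatment after Grimme. The two barriers, within 1.0 kcal/mol of each other in electronic energy, lie 2.6 kcal/mol apart in free energy (low modes after Grimme, 1 M), the second reaction's the higher. Zero-point energy changes the first reaction's barrier less the second's by -2.1, the step to enthalpy by +0.3, the step to free energy by -1.5 and the last step by +0.6 kcal/mol: -2.7 kcal/mol in all, from +0.1 kcal/mol in electronic energy to -2.6 kcal/mol in free energy (low modes after Grimme, 1 M); a plus raises the first reaction's barrier against the second's. Of the four steps zero-point energy moves the gap most; in 74 of every 100 pairs of this kind (a hydrogen at the changing bonds in one reaction alone; both from one molecule to one) drawn as this one is, computed alike, in which one step leads at all, the same step leads; what zero-point energy gives, the last step takes back in part. With zero-point energy the first reaction's barrier changes by -3.3 and the second reaction's by -1.2 kcal/mol: the lower step, by 2.1 kcal/mol, is the first reaction's.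

C4-H4, the bond that breaks, sits on the methyl group attached to the ring nitrogen N10, outside the four-membered ring of the reactant as drawn. In the calculation, the first reaction has seven modes above 2,500 cm-1 in the reactant and six at the saddle point; the second has nine and nine; in both the first count equals the number of bonds to hydrogen atoms; the first reaction has one such mode fewer at its saddle point and one bond to hydrogen that breaks, C4-H4; the second reaction has none fewer and none that breaks. With stretches of bonds to hydrogen on one side of the board and everything else on the other, the modes above 2,500 cm-1 move the first reaction's barrier by -4.6 and the second's by +0.1 kcal/mol: the first reaction's part is the lower by 4.7 kcal/mol; all other modes together move the first's by +1.3 and the second's by -1.3 kcal/mol. For our own pair of drawings, as in 79 of 100 pairs of this kind, the reaction with a hydrogen among the atoms whose bonds form or break has the lower zero-point step; this share is counted over all pairs of the kind, and asks only which zero-point step is the lower. Stretches of bonds to hydrogen make up the modes above 2,500 cm-1; the first reaction's saddle point has one such stretch fewer than the reactant, that of the bond to hydrogen that breaks, and that stretch's zero-point energy comes off the barrier; of the 4.7 kcal/mol that the modes above 2,500 cm-1 put between the two zero-point steps, all other modes together take back 2.6 kcal/mol.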